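Look at the groups around the reacting atoms in `C[N+:1](C)([O-:3])[CH2:5]/[CH:4]=[CH:2]/c1cccc(F)c1>>C[N:1](C)[O:3][C@@H:2](c1cccc(F)c1)[CH:4]=[CH2:5]`. On the left, N1 carries two methyl groups and O3, and its fourth bond runs to C5, a methylene carbon. What charges do you see? N1 is drawn with a formal plus charge, O3 with a formal minus charge. C5 is bonded to C4, and C4 is double-bonded to C2. C2 bears one hydrogen and a phenyl ring with fluorine meta to the chain, and that ring and C5 stand trans across the double bond as drawn. The step drawn here, read from left to right, is a [2,3]-Meisenheimer rearrangement of an allylic amine oxide.

Now turn to the right side. What molecule do you have there? It is a neutral hydroxylamine in which O3 links N1 to C2, and the two formal charges are gone. Which bond is new? C2-O3 forms. Which bond is lost? C5-N1 breaks. What happens between the carbons? C4-C5 rises to a double bond, and C2-C4 drops to a single bond, which gives a vinyl group with C5 as its methylene end. And what sits at C2 on the right? You find four different partners: O3, C4, the hydrogen and the fluorinated phenyl ring. C2 is a stereocentre, drawn with one configuration.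

The comparison is of electronic energies in the gas phase; each reaction energy is taken between the reactant and the product, each at its lowest located minimum; both levels are run on one set of geometries, from B3LYP-D3(BJ)/def2-SVP. The reaction energy of this step is -12.6 kcal/mol at B3LYP-D3(BJ)/def2-SVP, -8.6 kcal/mol at B3LYP-D3(BJ)/def2-TZVP, a shift of +4.0 kcal/mol. Among the 33 steps counted for this class, the median shift is +3.7 kcal/mol, with eight of ten between +2.6 kcal/mol and +4.3 kcal/mol; this step is among those counted and lies inside that span. On a further step of the class, the estimate of the reaction energy at B3LYP-D3(BJ)/def2-TZVP is the value at B3LYP-D3(BJ)/def2-SVP plus 3.7 kcal/mol, usually to within 1.1 kcal/mol (how far the span above reaches from its median); that margin is on the change of level alone. Applied to this step, the rule turns -12.6 kcal/mol into -8.9 kcal/mol (plus 3.7 kcal/mol), against -8.6 kcal/mol at B3LYP-D3(BJ)/def2-TZVP, a gap of 0.3 kcal/mol, inside the margin.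

How often such an estimate holds was counted on some computed cases of the class; for further cases it may hold less often.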